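What the forecaster could see was the drawn reaction, `[H]/[O+]=[C:4](\[C@H](C)O)[NH:1][O-:6].[H][H]>>CC(O)[CH:4](O)[NH:1][OH:6]`, the list of bonds that change, and the method to be used; what it could not see was any energy, length or bond order from the calculation. To fix the names: partner A is `[H]/[O+]=[C:4](/[NH:1][O-:6])[C@H](C)O`, which bears N1, C4 and O6, and partner B is `[H][H]`, which bears Ha and Hb. As drawn, C4 carries a protonated oxygen with a formal positive charge, N1 links C4 to O6, and O6 has a formal negative charge. O6-Ha forms, C4-Hb forms, and Ha-Hb breaks; the reacting atoms form a ring of five atoms at the transition state.

The forecaster reasoned that C4 should be strongly electrophilic and that O6 should be a good acceptor of a proton. It reasoned that the hydrogen molecule would be polarized between these two sites, Hb going to C4 as a hydride and Ha to O6 as a proton. The forecaster thought that the hydrogen molecule would still be a poor nucleophile with a strong bond. A real but not prohibitive barrier was therefore expected. For the geometry, the forecaster argued that bonding to the anionic oxygen should develop while the pyramidalization of the carbon would take longer. The contact of Ha with O6 was accordingly expected to be the tighter of the two new contacts. The forecaster judged that the energy released should be weighed against the difficulty of breaking the hydrogen molecule, so that the saddle point should lie midway along the coordinate.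

Geometry comes first among the computed results. The optimised saddle point has O6-Ha measuring 1.35 Å at the transition state. On this distance, the forecast of 1.30 Å for O6-Ha was 0.05 Å too short, which counts as a hit. The contact to carbon appears as C4-Hb measuring 1.74 Å. The forecast of 1.55 Å for C4-Hb was 0.19 Å too short. The bond being broken is found as Ha-Hb measuring 0.77 Å at the reactant end of the path and as Ha-Hb measuring 0.96 Å at the transition state.

For the energies a convention is needed: the level is ωB97M-V/def2-TZVP//B3LYP-D3(BJ)/def2-SVP in the gas phase and the energies are given in electronic energy, unless something else is named; a barrier is counted from the complex of the two partners. The calculation gives a barrier in electronic energy above the complex of the two partners at ωB97M-V/def2-TZVP//B3LYP-D3(BJ)/def2-SVP in the gas phase that comes to 23.7 kcal/mol. Regarding that height, the blind forecast of 24.0 kcal/mol for the barrier in electronic energy above the complex of the two partners at ωB97M-V/def2-TZVP//B3LYP-D3(BJ)/def2-SVP in the gas phase was 0.3 kcal/mol too high, which counts as a hit. Across the step the two ends are separated by a -32.0 kcal/mol reaction energy in electronic energy between the minima at the two ends of the path at ωB97M-V/def2-TZVP//B3LYP-D3(BJ)/def2-SVP in the gas phase.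

There remains the question of where on the path the saddle point lies, which is a matter of bond orders; the bond orders are of Wiberg's kind, in the IAO basis and the charges are IAO charges, at B3LYP-D3(BJ)/def2-SVP. In these terms O6-Ha has made 42% of its change in bond order at the transition state, and C4-Hb has made 32% of its change in bond order. For the bond of partner B, Ha-Hb has made 44% of its change in bond order. Over the whole set, the three forming and breaking bonds have made 40% of their change in bond order on average. As to the position, the blind forecast that the transition state would be central does not hold: the saddle point is early.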